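In `[H]/N=[C:9](C)\[CH:5]=[C:6](\N)[OH:7]>>[H]/N=[C:9](/C)[OH:7].N[C:6]#[CH:5]`, the bond C9-O7 has to be made, and the bonds C9-C5 and C6-O7 have to be broken. The class of this step gathers steps that start from one molecule, drawn from a public data set and recomputed alike, in each of which, as here, a carbon-oxygen bond forms, a carbon-carbon bond breaks, a carbon-oxygen bond breaks and a carbon-carbon double bond becomes a triple bond. The sorting looks at the changing bonds and at which of them share an atom, at nothing beyond in the molecule; the members hold up to 10 non-hydrogen atoms. The reactant `[H]/N=[C:9](C)\[CH:5]=[C:6](\N)[OH:7]` is a single open chain of seven non-hydrogen atoms. C9 is an imine carbon: it carries a methyl group and a double bond to a nitrogen that bears one hydrogen, and a single bond joins it to C5. C5 bears one hydrogen and is double-bonded to C6. C6 carries an amino group and the hydroxyl oxygen O7, and O7 bears one hydrogen. The oxygen thus changes carbon, taking its hydrogen from C6 to C9. At the saddle point the reacting atoms C9, C5, C6 and O7 form a ring of four atoms. One molecule splits into two. In `[H]/N=[C:9](/C)[OH:7]`, C9 bears the hydroxyl oxygen where it bore C5, beside its methyl group and its imine nitrogen. The other product, `[CH:5]#[C:6]N`, is an alkyne with an amino group on C6 and one hydrogen on C5, and C6-C5 is its new triple bond. The geometries come from B3LYP-D3(BJ)/def2-SVP; the barriers, electronic energies in the gas phase, count from the minimum at the reactant end of the path. Between B3LYP-D3(BJ)/def2-SVP and ωB97M-V/def2-TZVP this step's barrier moves by -1.3 kcal/mol: from 94.0 kcal/mol to 92.7 kcal/mol. Its class, 87 steps computed alike, has a median of +0.3 kcal/mol for that change, with eight of ten from -4.0 kcal/mol to +4.1 kcal/mol: this step lies inside that span. A small median move, +0.3 kcal/mol: the allowance is what to mind; what carries over to a next step computed alike is the barrier at B3LYP-D3(BJ)/def2-SVP plus the class's median, with an allowance of 4.3 kcal/mol, as an estimate of the barrier at ωB97M-V/def2-TZVP: eight of ten or more of the counted steps lay inside. With nothing added this step's barriers at B3LYP-D3(BJ)/def2-SVP and at ωB97M-V/def2-TZVP lie 1.3 kcal/mol apart; the class's median added gives a sum of 94.3 kcal/mol, 1.6 kcal/mol away: within the allowance; for this one step adding the median widens the miss. This step is itself among the 87 steps counted.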